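What happens to the bonds in this step, what barrier does the calculation give for it, and what is to be allowed for on a next step of its class?

The carbon-carbon bonds to be made and reduced in order lie between the labelled atoms of `[OH+]=C(/[CH:2]=[CH:5]/F)/[CH:3]=[CH:4]/C(F)(F)F>>OC1=[CH:3][C@@H:4](C(F)(F)F)[C@H:5](F)[CH+:2]1`. The step drawn here, read from left to right, is a Nazarov cyclisation.

C5-C4 forms as the one new bond. C5-C2 drops to a single bond, and C3-C4 drops to a single bond. No bond breaks outright.

The reactant is an open-chain cation. Its central carbon, which carries no label, is doubly bonded to an oxygen that bears a hydrogen and the formal positive charge. Two alkene arms leave that carbon. In one arm, C2 is attached to the central carbon and doubly bonded to C5, and C5 bears a fluorine and a hydrogen. In the other arm, C3 is attached to the central carbon and doubly bonded to C4, and C4 bears the trifluoromethyl group and a hydrogen. C2 and C3 each bear one hydrogen. Both double bonds are drawn trans. C4 and C5 are the two ends of the chain that runs through the central carbon.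

The product is a five-membered carbon ring of the central carbon, C3, C4, C5 and C2, closed by the new bond. The central carbon now carries a hydroxyl group and a double bond to C3. C4 and C5 are now stereocentres, and C2 carries the formal positive charge.

Geometries from B3LYP-D3(BJ)/def2-SVP; on them electronic energies in the gas phase, barriers from the reactant at its lowest located minimum. This step's barrier reads 26.1 kcal/mol at B3LYP/def2-SVP and 24.6 kcal/mol at B3LYP-D3(BJ)/def2-SVP, a move by -1.5 kcal/mol. Over 73 steps of the class, computed alike, that change has a median of -1.5 kcal/mol; its middle eight tenths run from -2.3 kcal/mol to -0.6 kcal/mol: this step lies inside that span. Add the class's median to a barrier at B3LYP/def2-SVP: in eight of ten or more of these steps the sum lay within 0.9 kcal/mol of the barrier at B3LYP-D3(BJ)/def2-SVP; on a next step of the class allow for as much. On this step itself 26.1 kcal/mol with the median added gives 24.6 kcal/mol, 0.0 kcal/mol from the 24.6 kcal/mol at B3LYP-D3(BJ)/def2-SVP: within that allowance; taken as it is, the barrier at B3LYP/def2-SVP misses that at B3LYP-D3(BJ)/def2-SVP by 1.5 kcal/mol; this step is one of the 73 steps counted.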